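Which bonds have to be made and broken in the step `C[C:2](=[CH2:3])[N-:6][N+:1]#[C:9]c1cccc(C#N)c1>>C[C:2]1=[N:6][N:1]=[C:9](c2cccc(C#N)c2)[CH2:3]1`, and what molecule stands on each side of it?

The step drawn here, read from left to right, is a 1,5-electrocyclisation of an N-vinyl nitrile imine.

One bond has to be made, C9-C3, and it links the carbon end of the nitrile imine to the methylene end of the vinyl group. None has to be broken outright: every pair of atoms bonded on the left stays bonded on the right, and the other drawn changes are changes of bond order. C2-C3 drops to a single bond. N6-C2 rises to a double bond. C9-N1 drops from a triple bond to a double bond. The left side is one open-chain molecule in which C3, C2, N6, N1 and C9 form a run of five atoms, with formal charges on two of them: minus on N6 and plus on N1. The right side is also one molecule, a five-membered ring built from those same five atoms, and it carries no formal charge. C3 is a terminal methylene carbon on the left and a ring methylene carbon on the right. C9 bears a phenyl ring with a cyano group in the meta position, and it has two neighbours on the left and three on the right. C2 bears a methyl group.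

Both reaction energies are taken between the reactant and the product, each at its lowest located minimum, the reactant side's energy being taken off the product side's; the class is one in which one molecule becomes another; everything here is at B3LYP-D3(BJ)/def2-SVP in the gas phase, the geometries and harmonic frequencies too; free energies are for ideal gases at 298.15 K, each species at 1 atm. This step's reaction energy is -41.6 kcal/mol in electronic energy and -37.9 kcal/mol in free energy: a correction of +3.7 kcal/mol. Of this correction +0.6 kcal/mol is zero-point energy and thermal enthalpy and +3.1 kcal/mol the entropy term. Over 14,077 computed steps of every class in which one molecule becomes another (up to 26 non-hydrogen atoms), 0.0 kcal/mol is the median correction, and from -1.7 kcal/mol to +2.8 kcal/mol lie four in five; so a step of no known class is estimated by its electronic reaction energy unchanged, with 2.8 kcal/mol as the margin. +3.5 kcal/mol is the median correction of 133 counted steps of this one class; four in five of them lie from +2.4 kcal/mol to +4.0 kcal/mol; this step lies inside that range. On a further step of the class the estimate of the reaction energy in free energy is its electronic reaction energy plus 3.5 kcal/mol, give or take 1.1 kcal/mol, as far as that range reaches from the median; both margins are on the correction between the two kinds of energy, neither on the level's own error. Worked on this step, the rule by the count of molecules keeps -41.6 kcal/mol; computed: -37.9 kcal/mol; 3.7 kcal/mol apart, outside the count's margin of 2.8 kcal/mol. The class's rule on this step: -41.6 kcal/mol plus 3.5 kcal/mol gives -38.1 kcal/mol, 0.2 kcal/mol from the computed -37.9 kcal/mol, inside the class's margin of 1.1 kcal/mol; on this step the class's rule is the closer of the two. On the same geometries the more reliable ωB97M-V/def2-TZVP gives this step an electronic reaction energy of -53.5 kcal/mol.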